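The 3-methoxyphenyl member: `[BH3-:4][NH3+:5].COc1cccc([C:1](C(F)F)=[O:9])c1>>[BH2:4][NH2:5].COc1cccc([C@H:1](C(F)F)[OH:9])c1`. The 3-cyanophenyl member: `[BH3-:4][NH3+:5].N#Cc1cccc([C:1](C(F)F)=[O:9])c1>>[BH2:4][NH2:5].N#Cc1cccc([C@H:1](C(F)F)[OH:9])c1`. The two reactions shown share their class: either one, taken from left to right as drawn, is a transfer of two hydrogens from an amine borane to a carbonyl group.

One change separates the two drawings: the aryl group on C1 is 3-methoxyphenyl in the 3-methoxyphenyl member and 3-cyanophenyl in the 3-cyanophenyl member. Left-hand side of both members: the amine borane, with a formal minus charge on B4, a formal plus charge on N5, H4 on B4 and H5 on N5; next to it a ketone, its carbonyl carbon C1 double-bonded to O9 and carrying a difluoromethyl group beside the aryl group. Right-hand side of both members: a molecule with no formal charges, in which B4 and N5 each keep two hydrogens; next to it an alcohol, drawn with a defined configuration at C1. Two bonds are new on the right, H4-C1 and H5-O9. Two are gone, B4-H4 and H5-N5. C1-O9 drops to a single bond. The changed aryl group is bonded directly to C1 on each side, so it sits on an atom whose bonds change. Within that group, the methoxy or cyano substituent stands meta to the ring carbon attached to C1, two ring bonds from it, and is bonded to none of the named atoms.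

Reaction energies are ranked with their signs, the more negative being the lower, and not ranked at 1.0 kcal/mol or less apart; gas phase and electronic energy are common to the four reaction energies; a reaction energy is, for both members, the difference between the separate, relaxed molecules of the two sides, left-hand side subtracted from right-hand side; the structures of reactants and products were optimised once, at B3LYP-D3(BJ)/def2-SVP, and both levels use them. At B3LYP-D3(BJ)/def2-SVP the 3-methoxyphenyl member shows a reaction energy of -22.0 kcal/mol, the 3-cyanophenyl member one of -23.9 kcal/mol, so that the 3-cyanophenyl member lies 1.9 kcal/mol lower. For the reaction energy at ωB97M-V/def2-TZVP the calculation returns -25.1 kcal/mol for the 3-methoxyphenyl member and -26.7 kcal/mol for the 3-cyanophenyl member; the 3-cyanophenyl member's reaction energy is the lower of the two, by 1.6 kcal/mol. The difference, the 3-cyanophenyl member's reaction energy less the 3-methoxyphenyl member's, is itself a reaction energy: that of a formal exchange, the 3-cyanophenyl member's reaction run forwards and the 3-methoxyphenyl member's run backwards. The shifts from B3LYP-D3(BJ)/def2-SVP to ωB97M-V/def2-TZVP are -3.1 kcal/mol (the 3-methoxyphenyl member) and -2.8 kcal/mol (the 3-cyanophenyl member); with its sign, the difference is -1.9 kcal/mol before and -1.6 kcal/mol after the change, 0.3 kcal/mol apart. In this class, where 271 pairs of 249 reactions are counted, by size, reaction energies shift by 1.7 kcal/mol in the median and differences change by 0.5 kcal/mol; eight in ten differences change by no more than 1.3 kcal/mol; of 198 pairs with a lower member at B3LYP-D3(BJ)/def2-SVP, that member is still the lower at ωB97M-V/def2-TZVP in 183, the other one in none, and the call is too close in 15; this pair is part of that count. For one more pair from the class, carry the difference at B3LYP-D3(BJ)/def2-SVP over unchanged; eight times out of ten the difference at ωB97M-V/def2-TZVP lies within 1.3 kcal/mol of that; of the 198 ranked pairs the ranking survives in 183; one reaction energy alone shifts by 1.7 kcal/mol in the median, at least double the 0.5 kcal/mol of a difference; the counts compare one setting with the other and give no verdict on either level. This pair's own difference changes by 0.3 kcal/mol between the two settings, within the rule's 1.3 kcal/mol; and the 3-cyanophenyl member keeps the lower reaction energy from B3LYP-D3(BJ)/def2-SVP to ωB97M-V/def2-TZVP.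

How often such an estimate holds was counted on some computed cases of the class; for further cases it may hold less often.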